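`C/[N:5]=[C:1](CC#N)/[CH:8]=[CH:9]\[O:6][SiH:4](C)C`

In the reactant, silicon sits on oxygen: O6 links Si4, which carries one hydrogen and two methyl groups, to the alkene carbon C9. Nitrogen stands at the other end of the same chain: N5 carries a methyl group and is double-bonded to C1, and C1 also bears a cyanomethyl group, whose methylene carbon joins C1 to the cyano group. The reaction as drawn is `C/[N:5]=[C:1](CC#N)/[CH:8]=[CH:9]\[O:6][SiH:4](C)C>>C[N:5](/[C:1](CC#N)=[CH:8]\[CH:9]=[O:6])[SiH:4](C)C`. The step drawn here, read from left to right, is a 1,5-shift of a silyl group from oxygen to nitrogen.

The reacting heavy atoms of the reactant form an open chain in the sequence N5, C1, C8, C9, O6, with double bonds between N5 and C1 and between C8 and C9, and single bonds between C1 and C8 and between C9 and O6. C8 and C9 each carry one hydrogen. Across the C8-C9 double bond, C1 and O6 are drawn cis. N5 is an imine nitrogen, and O6 is the oxygen of a silyl enol ether. At Si4, the N5-Si4 bond forms and the O6-Si4 bond breaks. The hydrogen and the two methyl groups stay on Si4. Four further bonds of the chain change order. The C1-C8 bond rises to a double bond, and the C9-O6 bond rises to a double bond. The N5-C1 bond drops to a single bond, and the C8-C9 bond drops to a single bond. The product holds a new nitrogen-silicon bond: N5 now bears Si4, its methyl group and C1 through three single bonds. O6 now bears no silicon and is the carbonyl oxygen of an aldehyde at C9. Across the new C1-C8 double bond, N5 and C9 are drawn cis.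

Counted from the reactant at its lowest located minimum; in this class one molecule passes through the saddle point; all at B3LYP-D3(BJ)/def2-SVP in the gas phase, the geometries and harmonic frequencies too. Vibrations keep half a quantum each even at absolute zero: the zero-point energy; its change on the way to the saddle point goes into the barrier. This reaction's barrier: 5.9 kcal/mol in electronic energy, 6.6 kcal/mol with zero-point energy; the correction is +0.7 kcal/mol. Over 46 counted reactions of the class: a median of +0.5 kcal/mol, +0.3 kcal/mol to +0.9 kcal/mol for four in five. A margin of 0.4 kcal/mol around the electronic barrier plus 0.5 kcal/mol took in at least four in five of these reactions: keep it for a further reaction. 5.9 kcal/mol plus 0.5 kcal/mol makes 6.4 kcal/mol; computed: 6.6 kcal/mol; the gap, 0.2 kcal/mol, lies inside the margin.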